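The bonds to make and break stand in this drawing, `COC(=O)CC[N+:1]([B-:7](F)(F)[CH2:2][CH:4]=[CH2:5])=[CH2:8]>>COC(=O)CC[N:1]([B:7](F)F)[CH2:8][CH2:5][CH:4]=[CH2:2]`: C5-C8 has to form and C2-B7 has to break. As drawn, from left to right, this step is a transfer of the allyl group from boron to the imine carbon within the adduct of an allylborane with an imine, over a ring of six, giving an aminoborane.

The reactant is a single molecule with a formal positive charge on N1 and a formal negative charge on B7, and these two atoms are bonded to each other. N1 also carries a double bond to C8, a methylene end with two hydrogens, and a two-carbon chain that ends in a methyl ester group. B7 carries two fluorines and the allyl group, bonded through its methylene carbon C2. C2 is joined to C4, which bears one hydrogen, and C4 is double-bonded to C5, the other methylene end of the allyl group. At the saddle point N1, B7, C2, C4, C5 and C8 form a ring of six atoms, in the chair shape. C5-C4 drops to a single bond, C4-C2 rises to a double bond and N1-C8 drops to a single bond. The product carries no formal charges: B7 now bears N1 and the two fluorines, and N1 bears a new four-carbon chain with a double bond at its end, C2 being the methylene end of that double bond.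

Both barriers start from the reactant at its lowest located minimum; B3LYP-D3(BJ)/def2-SVP is the level of geometries, harmonic frequencies and energies alike; the gas is ideal, 1 atm, 298.15 K; in this class one molecule passes through the saddle point. A free energy of activation holds more than the electronic barrier: the changes in zero-point energy and thermal enthalpy, and the entropy change times minus the temperature. This step shows 6.0 kcal/mol as electronic barrier and 7.3 kcal/mol in free energy, hence a correction of +1.3 kcal/mol. By itself the entropy term is +1.8 kcal/mol: on one molecule's way to the saddle point, translation and nearly all rotation stay as they were. The class is counted over 192 steps: their median correction is +1.6 kcal/mol, and four in five of them fall between +1.0 kcal/mol and +2.4 kcal/mol; the step told here lies inside that range. For a further step of the class: its electronic barrier plus 1.6 kcal/mol, margin 0.8 kcal/mol: enough in at least four of five counted steps. The rule's answer for this step is 7.6 kcal/mol, the calculated barrier 7.3 kcal/mol; they part by 0.3 kcal/mol: inside the margin.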